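Which groups sit on the reacting atoms? In the reaction drawn as `CC[C:5]#[N+:7][CH2-:4].CCC(=O)[C:8](C)=[CH2:9]>>CCC(=O)[C@@:8]1(C)[C:5](CC)=[N:7][CH2:4][CH2:9]1`, C8 carries a methyl group and a propanoyl group, C9 is a bare methylene end, and C5 carries an ethyl group. C4 is a methylene end as well, joined to N7. The propyl member has a propyl group on C8 in place of the propanoyl group: its alkene is `C=C(C)CCC` and its product `CCC[C@]1(C)CCN=C1CC`.

What must happen to these atoms? Two bonds form, C5-C8 and C4-C9, while C5-N7 drops from a triple to a double bond and C8-C9 drops to a single bond. Each product holds a five-membered ring. The group that varies stands on C8, an atom that takes on a new bond.

What should that change do? The forecaster reasoned that the carbonyl group of the propanoyl member would be conjugated with C8-C9 and would lower the empty orbital of the alkene. It expected C9 to become electron-poor and the attack of C4 on C9 to benefit from that. The forecaster reasoned that the propyl alkene would keep a high empty orbital and would get little help from charge transfer. The forecaster expected the propanoyl member to have the lower barrier, and it guessed a size for the gap.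

Unless the sentence names something else, read every energy as electronic energy at ωB97M-V/def2-TZVP on geometries from B3LYP-D3(BJ)/def2-SVP in the gas phase and every barrier as measured from the separated molecules. The blind forecast that the propanoyl member would have the lower barrier holds: the barrier in electronic energy above the separated molecules at ωB97M-V/def2-TZVP//B3LYP-D3(BJ)/def2-SVP in the gas phase for the propanoyl member, -0.3 kcal/mol, is lower than that for the propyl member, 8.5 kcal/mol. On the size of the gap, the blind forecast of 6.0 kcal/mol for the gap by which the propanoyl member would lie below the other, both barriers taken in electronic energy above the separated molecules at ωB97M-V/def2-TZVP//B3LYP-D3(BJ)/def2-SVP in the gas phase, came out 2.8 kcal/mol too small. In the calculation, the barrier in electronic energy above the separated molecules at ωB97M-V/def2-TZVP//B3LYP-D3(BJ)/def2-SVP in the gas phase of the propyl member lies 8.8 kcal/mol above that of the propanoyl member.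

How far has each forming bond come at the transition state? By bond order is meant the Wiberg bond order in the IAO basis, at B3LYP-D3(BJ)/def2-SVP. The bond to ask about next is C5-C8, on the atom that carries the varied group. The share of its change in bond order that C5-C8 has made at the transition state of the propyl member, 23%, is larger than that at the transition state of the propanoyl member, 14%.

And C4-C9, at the methylene end? The two members are about the same in the mean share of their change in bond order that the two forming bonds have made and the share of its change in bond order that C4-C9 has made, all at the transition state.

How evenly do the two bonds change? The synchronicity at the transition state of the propanoyl member, 0.71, is smaller than that at the transition state of the propyl member, 0.98. For the propyl member alone, at the transition state of the propyl member, C4-C9 and C5-C8 are about equally far along. As for the place on the path, the transition state is early in both members.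

Where does the step end? The reaction energy in electronic energy between the separate, relaxed molecules of the two sides at ωB97M-V/def2-TZVP//B3LYP-D3(BJ)/def2-SVP in the gas phase for the propanoyl member, -76.0 kcal/mol, and that for the propyl member, -76.9 kcal/mol, are about the same.

One pair of barriers remains. The barrier in electronic energy above the separated molecules at B3LYP-D3(BJ)/def2-SVP in the gas phase for the propanoyl member, -4.1 kcal/mol, is lower than that for the propyl member, 5.7 kcal/mol.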